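How high is the barrier for the step in which `[CH3:8][NH:4]N` hands two hydrogen atoms to `[H]/[N:3]=[C:7](\C)O`, and how far does that number differ from one level of theory to the next?

The bonds to be made are H4-C7 and H8-N3, and the bonds to be broken are N4-H4 and C8-H8. H4 thus passes from N4 to C7, while H8 passes from C8 to N3. Two other bonds change in order: C8-N4 rises to a double bond, and C7-N3 drops to a single bond. The products are `[CH2:8]=[N:4]N`, with its double bond between C8 and N4, and `C[CH:7]([NH2:3])O`, in which C7 carries the former H4 and N3 carries the former H8. At the saddle point, the reacting atoms N4, H4, C7, N3, H8 and C8 form a ring of six atoms.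

This saddle point and the minima on both sides were optimised at B3LYP-D3(BJ)/def2-SVP, and every other level is a single point on those geometries. What does each of the other levels do to the barrier, and what height does each one give? What follows is electronic energy at B3LYP-D3(BJ)/def2-SVP in the gas phase wherever nothing else is named, with each barrier counted from the separated molecules.

Two other levels stand beside the geometry's own, and the first of them keeps its basis set. In the calculation, in electronic energy in the gas phase, the change from B3LYP-D3(BJ)/def2-SVP to B3LYP/def2-SVP//B3LYP-D3(BJ)/def2-SVP raises the barrier, counted from the separated molecules, by 5.3 kcal/mol. The second level differs from the geometry's own in both parts of its name. Computed on the same structures, in electronic energy in the gas phase, the change from B3LYP-D3(BJ)/def2-SVP to M06-2X/def2-TZVP//B3LYP-D3(BJ)/def2-SVP raises the barrier, counted from the separated molecules, by 12.1 kcal/mol.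

Now for the heights themselves, level by level. For this saddle point, the calculation has it that the barrier in electronic energy above the separated molecules in the gas phase, always with the saddle point and the minima on both sides as optimised at B3LYP-D3(BJ)/def2-SVP, comes to 44.8 kcal/mol at B3LYP-D3(BJ)/def2-SVP, 50.1 kcal/mol at B3LYP/def2-SVP and 56.9 kcal/mol at M06-2X/def2-TZVP.

What separates the two sides of the step, `[H]/N=C(\C)O` and `CNN` on the one hand, `C=NN` and `CC(N)O` on the other? The calculation finds a 6.1 kcal/mol reaction energy in electronic energy between the separate, relaxed molecules of the two sides at B3LYP-D3(BJ)/def2-SVP in the gas phase. Next comes a 6.3 kcal/mol reaction energy in electronic energy between the separate, relaxed molecules of the two sides at B3LYP/def2-SVP//B3LYP-D3(BJ)/def2-SVP in the gas phase. The last entry is a 7.3 kcal/mol reaction energy in electronic energy between the separate, relaxed molecules of the two sides at M06-2X/def2-TZVP//B3LYP-D3(BJ)/def2-SVP in the gas phase.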